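`C1CC([NH2+:3][BH3-:4])C1.C1C[C:2](=[O:9])C1`

The left-hand partner is an amine borane: its nitrogen N3 bears a ring carbon, the hydrogen H3 and the boron B4, and B4 bears H4 among its hydrogens. As drawn, N3 carries a formal positive charge and B4 a formal negative one. The right-hand partner is a carbonyl compound, with the ring carbon C2 double-bonded to O9. Each molecule contains a four-membered carbon ring. The reaction as drawn is `C1CC([NH2+:3][BH3-:4])C1.C1C[C:2](=[O:9])C1>>C1CC([NH:3][BH2:4])C1.C1C[CH:2]([OH:9])C1`. As drawn, from left to right, this step is a transfer of two hydrogens from an amine borane to a carbonyl group. Across the arrow, H4 moves from B4 to C2 and H3 moves from N3 to O9: the bonds H4-C2 and H3-O9 form, the bonds B4-H4 and H3-N3 break, and C2-O9 drops to a single bond. Neither product carries a formal charge. How high is the saddle point between these two ends? What becomes of that height as the bare electronic energy gives way, in turn, to zero-point energy, enthalpy and free energy, with its treatment of low modes and its standard state? And where does the step lead?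

What follows is electronic energy at ωB97M-V/def2-TZVP on geometries from B3LYP-D3(BJ)/def2-SVP in the gas phase, with each barrier counted from the separated molecules, wherever nothing else is named. For the bare electronic energy, the calculation finds a barrier of 7.1 kcal/mol in electronic energy above the separated molecules at ωB97M-V/def2-TZVP//B3LYP-D3(BJ)/def2-SVP in the gas phase. The inclusion of zero-point energy leaves a barrier of 7.0 kcal/mol in electronic energy with zero-point energy above the separated molecules at ωB97M-V/def2-TZVP//B3LYP-D3(BJ)/def2-SVP in the gas phase. The barrier, counted from the separated molecules, moves by 0.1 kcal/mol when electronic energy with zero-point energy takes the place of electronic energy at B3LYP-D3(BJ)/def2-SVP in the gas phase: the two values count as about the same. Enthalpy comes next, with a barrier of 6.1 kcal/mol in enthalpy above the separated molecules at ωB97M-V/def2-TZVP//B3LYP-D3(BJ)/def2-SVP in the gas phase. The barrier, counted from the separated molecules, moves by 1.0 kcal/mol when enthalpy takes the place of electronic energy at B3LYP-D3(BJ)/def2-SVP in the gas phase: the two values count as about the same. The free energy of activation is the difference in Gibbs free energy between the saddle point and the separated molecules in their standard state, the quantity that enters the rate constant of transition state theory. The harmonic treatment of the vibrations yields a barrier of 20.3 kcal/mol in free energy (harmonic, 1 atm) above the separated molecules at ωB97M-V/def2-TZVP//B3LYP-D3(BJ)/def2-SVP in the gas phase. The barrier, counted from the separated molecules, rises by 13.2 kcal/mol when free energy (harmonic, 1 atm) takes the place of electronic energy at B3LYP-D3(BJ)/def2-SVP in the gas phase. A change in the treatment of the low modes brings a barrier of 20.4 kcal/mol in free energy (low modes after Grimme, 1 atm) above the separated molecules at ωB97M-V/def2-TZVP//B3LYP-D3(BJ)/def2-SVP in the gas phase. A change of standard state, applied to the harmonic value, brings a barrier of 18.4 kcal/mol in free energy (harmonic, 1 M) above the separated molecules at ωB97M-V/def2-TZVP//B3LYP-D3(BJ)/def2-SVP in the gas phase. The same change, applied to the value with treated low modes, brings a barrier of 18.5 kcal/mol in free energy (low modes after Grimme, 1 M) above the separated molecules at ωB97M-V/def2-TZVP//B3LYP-D3(BJ)/def2-SVP in the gas phase. The barrier, counted from the separated molecules, rises by 11.4 kcal/mol when free energy (low modes after Grimme, 1 M) takes the place of electronic energy at B3LYP-D3(BJ)/def2-SVP in the gas phase.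

The step ends with a -9.5 kcal/mol reaction energy in electronic energy between the minima at the two ends of the path at ωB97M-V/def2-TZVP//B3LYP-D3(BJ)/def2-SVP in the gas phase. The geometry level gives a -8.9 kcal/mol reaction energy in electronic energy between the minima at the two ends of the path at B3LYP-D3(BJ)/def2-SVP in the gas phase.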